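What changes, atom by atom, in `CCOC(=O)[C@]1(C)CC/[C:2](=[O+:9]/[O-:7])[CH2:8]C1>>CCOC(=O)[C@]1(C)CC[C:2]([O:9][OH:7])=[CH:8]C1`?

Two bonds are at stake: H8-O7 forms and H8-C8 breaks. As drawn, from left to right, this step is a 1,4-shift of a hydrogen from the syn alkyl group of a carbonyl oxide to its end oxygen.

The molecule on the left is a carbonyl oxide built on a six-membered carbon ring. That ring carries an ethyl ester group and a methyl group on one and the same carbon. In this reactant C2 is a ring carbon doubly bound to O9. O9 bears a formal positive charge, and O7, bound to O9 alone, bears a formal negative charge. C8 is the ring methylene next to C2, with H8 as one of its two hydrogens, and its other ring neighbour is a methylene attached to the ester-bearing carbon.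

H8 passes from C8 to O7. C8-C2 rises to a double bond, and C2-O9 drops to a single bond. The molecule on the right is a neutral hydroperoxide on a cyclohexene ring. In it O9 links C2 to O7, O7 ends in H8, and C8 is an alkene carbon with one hydrogen. Neither oxygen has a formal charge there.

The geometries come from B3LYP-D3(BJ)/def2-SVP and stay the same at both levels; the energies are electronic, in the gas phase; by reaction energy is meant the difference between the reactant and the product, each at its lowest located minimum. At M06-2X/def2-TZVP this step's reaction energy is -22.1 kcal/mol; at ωB97M-V/def2-TZVP it is -20.5 kcal/mol, a shift of +1.6 kcal/mol. For this class (62 counted steps), shifts run from +1.3 kcal/mol to +2.2 kcal/mol in eight cases of ten, with a median of +1.7 kcal/mol; among those counted, this step lies inside that span. For a further step in this class, its reaction energy at M06-2X/def2-TZVP plus 1.7 kcal/mol stands for the one at ωB97M-V/def2-TZVP; the margin is 0.5 kcal/mol (how far the span above reaches from its median); it is the shift's spread that the margin measures: how near either level comes to the true value is another matter. Worked on this step, -22.1 kcal/mol plus 1.7 kcal/mol makes -20.4 kcal/mol; the calculation at ωB97M-V/def2-TZVP has -20.5 kcal/mol, 0.1 kcal/mol away, inside the margin.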